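The two reactants are the aldehyde `C[CH:6]=[O:2]` and the amine `C=C(C)[CH:9](C)[NH2:3]`. In the aldehyde, the carbonyl carbon C6 carries a methyl group and one hydrogen and is doubly bonded to O2. In the amine, C9 carries four different neighbours: the hydrogen H9, a methyl group, the amino nitrogen N3 and an isopropenyl group, which makes C9 an allylic carbon. N3 bears two hydrogens, one of them H3. The products are the imine `[H]/[N:3]=[C:9](/C)C(=C)C` and the alcohol `C[CH2:6][OH:2]`. Setting the two sides next to each other shows what has to change. C6-H9 forms and O2-H3 forms. H9-C9 breaks and H3-N3 breaks. C9-N3 rises to a double bond, and C6-O2 drops to a single bond. At the saddle point the six reacting atoms make up a ring of six atoms.

From the structures, the forecaster expected H9 to leave C9 with hydride character and H3 to leave N3 as a proton. The forecaster reasoned that the positive charge building up on C9 would be stabilised by the allylic position, the methyl group and the nitrogen lone pair, and that this should bring the barrier down against simpler hydrogen sources. It reasoned also that two sigma bonds would have to break in a cyclic array with no acid or metal to help, and that attraction between the assembled partners should give some of the cost back. The forecaster judged the carbon-to-carbon transfer to be the hard part of the step. The forecaster thought the hydrogen on nitrogen only weakly acidic, so that H3 should remain largely on N3 while H9-C9 would be clearly stretched.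

The saddle point and the energies are the RGD1 data set's: electronic energies at B3LYP-D3/TZVP in the gas phase, each side as the set optimised it, each molecule on its own. The set assigned the saddle point to this reaction with a trained classifier and reports no path followed from it at a DFT level. Bond orders (Wiberg, IAO basis) and IAO charges are ours, at B3LYP-D3(BJ)/def2-SVP on the set's geometries.

The optimised saddle point has C6-H9 at 1.25 Å and O2-H3 at 1.52 Å and H9-C9 at 1.57 Å and H3-N3 at 1.09 Å at the transition state. For the carbon-hydrogen bond being given up, the forecast of 1.38 Å for H9-C9 is 0.19 Å shorter than the calculated value. The forecast of 1.55 Å for O2-H3 is 0.03 Å longer than the calculated value and counts as a hit. The bond orders tell how much of each bond is present in this one picture: the bond order of H9-C9 at the transition state, 0.28, is smaller than that of H3-N3, 0.70, and the bond order of O2-H3 at the transition state, 0.20, is smaller than that of C6-H9, 0.61. Expressed as shares, C6-H9 has made 65% of its change in bond order at the transition state, and H3-N3 has made 25% of its change in bond order. As to the two bonds singled out for comparison, the forecast that H9-C9 would be further along than O2-H3 at the transition state holds: at the transition state, O2-H3 is less advanced than H9-C9; by the shares of their change, 69% for H9-C9 and 23% for O2-H3. The two hydrogens can also be compared on the side of the bonds that form: C6-H9 is further along than O2-H3 at the transition state. The two bonds that change only in order appear as C9-N3 with a bond order of 1.35 at the transition state and C6-O2 with a bond order of 1.31. Over all four bonds to hydrogen, the four forming and breaking bonds have made 45% of their change in bond order on average, and this is a central transition state.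

How high does this ring of atoms lie? The calculation finds a barrier above the separate reactants that comes to 25.1 kcal/mol. On this height, the blind forecast of 27.0 kcal/mol for the barrier lies 1.9 kcal/mol over the calculated value and counts as a hit. The two sides of the equation are separated by a reaction energy of 1.4 kcal/mol. The back reaction, from imine and alcohol, faces a reverse barrier above the separate products that comes to 23.7 kcal/mol.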